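A discussion of this case can begin with the frontier orbital energies of the two molecules, once they have names: partner A is `N#CC[C:2](CC#N)=[O+:5][O-:7]`, which bears C2, O5 and O7, and partner B is `[OH:9]CC1CC1`, which bears H9 and O9. For the first of them the calculation places the HOMO of partner A at -7.4 eV at B3LYP-D3(BJ)/def2-SVP and the LUMO of partner A at -3.1 eV at B3LYP-D3(BJ)/def2-SVP. Partner B has the HOMO of partner B at -7.2 eV at B3LYP-D3(BJ)/def2-SVP and the LUMO of partner B at 1.5 eV at B3LYP-D3(BJ)/def2-SVP. Which pairing of a filled with an empty level lies closer? The gap from the HOMO of partner A to the LUMO of partner B at B3LYP-D3(BJ)/def2-SVP, 8.9 eV, is larger than the gap from the HOMO of partner B to the LUMO of partner A at B3LYP-D3(BJ)/def2-SVP, 4.1 eV.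

The step as drawn is `N#CC[C:2](CC#N)=[O+:5][O-:7].C1CC1C[OH:9]>>N#CC[C:2](CC#N)([O:5][OH:7])[O:9]CC1CC1`. The step drawn here, read from left to right, is an addition of the O-H bond of a single water or alcohol molecule across a carbonyl oxide, computed in the gas phase.

The structures fix the bookkeeping. Two bonds form, C2-O9 and O7-H9, and one breaks, O9-H9. C2-O5 drops to a single bond. C2 bears two cyanomethyl groups, and O9 carries the cyclopropylmethyl group, so the product has both oxygens O5 and O9 on C2, with H9 at the end of the oxygen chain. Three matters remain open. How long are the reacting bonds at the saddle point? How far has each one come? Where between the two ends of the path does that point lie?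

The optimised structure shows 2.01 Å for C2-O9 and 1.58 Å for O7-H9 and 1.04 Å for O9-H9 at the transition state. For reference, the path opens with O9-H9 measuring 0.98 Å at the reactant end of the path. To follow the progress of each bond, a convention is needed: bond orders are Wiberg bond orders in the IAO basis and charges are IAO charges, at B3LYP-D3(BJ)/def2-SVP. On that basis, C2-O9 has made 33% of its change in bond order at the transition state, while O7-H9 has made 17% of its change in bond order. For the hydrogen in transit, along the path O7-H9 and O9-H9 change together. Along the path the bonds change in one stage, with a synchronicity of 0.76 at the transition state. The three forming and breaking bonds have made 22% of their change in bond order on average at the transition state, and this is an early transition state.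

What happens to the charge on the two oxygens that exchange H9? The oxygen of the alcohol goes from O9 with a charge of -0.56 e at the reactant end of the path to O9 with a charge of -0.46 e at the transition state. At the other end of the exchange, the calculation has O7 with a charge of -0.44 e at the reactant end of the path and O7 with a charge of -0.48 e at the transition state.

Energies come next, and unless something else is named, barriers are counted from the separated molecules and given in electronic energy, in the gas phase, at ωB97M-V/def2-TZVP//B3LYP-D3(BJ)/def2-SVP. What does it cost to bend each partner into its shape at the saddle point? The electronic distortion energy of partner A at B3LYP-D3(BJ)/def2-SVP in the gas phase, 17.5 kcal/mol, is larger than that of partner B, 3.5 kcal/mol. Set against this cost stands an electronic interaction energy of -32.1 kcal/mol between the two distorted partners at the transition state at B3LYP-D3(BJ)/def2-SVP in the gas phase.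

How high is the barrier? The calculation arrives at a barrier of -7.6 kcal/mol above the separated molecules, in electronic energy at ωB97M-V/def2-TZVP//B3LYP-D3(BJ)/def2-SVP in the gas phase. The climb itself comes out as a barrier of 3.8 kcal/mol above the complex of the two partners, in electronic energy at ωB97M-V/def2-TZVP//B3LYP-D3(BJ)/def2-SVP in the gas phase. The minus sign means that the saddle point lies below the separated molecules, which first bind to a complex 11.4 kcal/mol below them. Where does the step end? Its end point lies at a reaction energy of -53.8 kcal/mol between the separate, relaxed molecules of the two sides, in electronic energy at ωB97M-V/def2-TZVP//B3LYP-D3(BJ)/def2-SVP in the gas phase.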